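`CCO[C:9]1=[CH:2][CH:5]=[CH:3][C:1](C)(C)[S:8]1>>CCO[C:9](/[CH:2]=[CH:5]\[CH:3]=[C:1](C)C)=[S:8]`

`COC(OC)[C:9]1=[CH:2][CH:5]=[CH:3][C:1](C)(C)[S:8]1>>COC(OC)[C:9](/[CH:2]=[CH:5]\[CH:3]=[C:1](C)C)=[S:8]`

One class holds both reactions shown: taken from left to right as drawn, either one is a six-electron ring opening of a 2H-thiopyran, in which the bond from sulfur to the saturated ring carbon breaks, to an open-chain thiocarbonyl compound with a cis middle double bond.

The single change between the two structures is the group on C9: an ethoxy group in the ethoxy member, a dimethoxymethyl group in the dimethoxymethyl member. In each reaction the left-hand side is a six-membered ring of five carbons and one sulfur. Going round it by labels: S8 is bonded to C1 and C9, C9 is double-bonded to C2, C2 is bonded to C5, C5 is double-bonded to C3, and C3 is bonded to C1, the saturated carbon with two methyl groups. The right-hand side is an open chain running from S8 through C9, C2, C5 and C3 to C1, with the thiocarbonyl sulfur at one end and the two methyl groups at the other.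

Same bond changes for both members. S8-C1 breaks. S8-C9 rises to a double bond, C1-C3 rises to a double bond, C5-C2 rises to a double bond. C3-C5 drops to a single bond, C2-C9 drops to a single bond.

The changed group stands directly on C9 on both sides, an atom whose bonds change. In the ethoxy member the atom attached to C9 is oxygen; in the dimethoxymethyl member it is a carbon carrying two methoxy groups.

Only the level changes; the reaction energies stay electronic and in the gas phase; the structures of reactants and products were optimised once, at B3LYP-D3(BJ)/def2-SVP, and both levels use them; either member's reaction energy is a difference between the reactant and the product, each at its lowest located minimum: right-hand side less left-hand side; two reaction energies within 1.0 kcal/mol of each other are too close to call; otherwise the more negative one is named as the lower.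

At B3LYP-D3(BJ)/def2-SVP, -1.3 kcal/mol is computed as the reaction energy of the ethoxy member, 13.2 kcal/mol as that of the dimethoxymethyl member; the difference comes to 14.5 kcal/mol, and the lower value belongs to the ethoxy member.

At B3LYP-D3(BJ)/def2-TZVP the ethoxy member shows a reaction energy of -0.9 kcal/mol, the dimethoxymethyl member one of 12.3 kcal/mol; the two differ by 13.2 kcal/mol, with the ethoxy member the lower.

The difference, the dimethoxymethyl member's reaction energy less the ethoxy member's, is what a formal exchange would cost or give: the dimethoxymethyl member's reaction forwards together with the ethoxy member's backwards.

The ethoxy member's reaction energy shifts by +0.4 kcal/mol between B3LYP-D3(BJ)/def2-SVP and B3LYP-D3(BJ)/def2-TZVP; the dimethoxymethyl member's shifts by -0.9 kcal/mol: the difference goes from +14.5 kcal/mol to +13.2 kcal/mol, a change of 1.3 kcal/mol.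

For this class the count runs over 263 pairs, which draw on 242 reactions: this change of level shifts a reaction energy by 0.6 kcal/mol and the difference within a pair by 0.4 kcal/mol, median sizes; in eight pairs out of ten the difference changes by at most 0.7 kcal/mol; ranking is possible at B3LYP-D3(BJ)/def2-SVP for 222 pairs: at B3LYP-D3(BJ)/def2-TZVP the ranking comes out the same in 216, opposite in none, too close to call in 6; the pairs counted for the class include this pair.

Given a further pair from this class, estimate the difference at B3LYP-D3(BJ)/def2-TZVP by the one at B3LYP-D3(BJ)/def2-SVP; eight times out of ten the two lie within 0.7 kcal/mol; of the 222 ranked pairs the ranking survives in 216; one reaction energy alone shifts by 0.6 kcal/mol in the median, more than the 0.4 kcal/mol of a difference but short of double; what is measured is the change of level, not the error of either level.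

In this pair the difference changes by 1.3 kcal/mol, outside the rule's 0.7 kcal/mol; at B3LYP-D3(BJ)/def2-SVP as at B3LYP-D3(BJ)/def2-TZVP, the lower reaction energy belongs to the ethoxy member.

How often such an estimate holds was counted on some computed cases of the class; for further cases it may hold less often.

With the geometries unchanged, a better level, ωB97M-V/def2-TZVP, gives reaction energies of +5.5 kcal/mol for the ethoxy member and +20.2 kcal/mol for the dimethoxymethyl member. In electronic energy the step for the ethoxy member is therefore uphill, not downhill.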